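Notes to self on this step, for later: `COC(=O)[C:2]#[N+:5][S-:3].CC(C)(C)[C:4]#[CH:8]>>COC(=O)[c:2]1[n:5][s:3][cH:8][c:4]1C(C)(C)C`.

On seeing these structures the forecaster thought that C2-C4 and S3-C8 would close in the same step. The step drawn here, read from left to right, is a 1,3-dipolar cycloaddition of a nitrile sulfide to an alkyne. Partner A is `COC(=O)[C:2]#[N+:5][S-:3]`, which bears C2, S3 and N5, and partner B is `[CH:8]#[C:4]C(C)(C)C`, which bears C4 and C8.

Label check, because these are easy to swap when rereading. In partner A the ester group sits on C2, C2 is triple-bonded to N5, and S3 hangs on N5 at the end of the chain. N5 is drawn with a plus charge and S3 with a minus charge. In partner B the tert-butyl group sits on C4, the hydrogen sits on C8, and a triple bond joins the two carbons. The product as drawn holds a five-membered ring. Going round it one meets C2, N5, S3, C8 and C4. The ester carbon ends up bonded to the tert-butyl carbon, and sulfur ends up bonded to the carbon that carries the hydrogen.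

The forecaster reasoned that closing this ring would make the step strongly exothermic. A step like that should have its transition state toward the reactant side, so the forecaster guessed an early one.

For the barrier the argument ran through the orbitals. The forecaster argued that the ester group on C2 would draw electron density from partner A and lower its vacant orbital. The main interaction should then run from the filled pi orbital of partner B into that empty orbital. The forecaster judged that partner B with its alkyl group would be a suitable donor for this pairing. The forecaster assumed that nitrile sulfides would be reactive dipoles to begin with. The forecaster inferred its figure for the barrier from that match.

For the geometry, the forecaster reasoned that a large sulfur atom would make a long bond to carbon, so S3-C8 should sit farther out at the transition state than C2-C4. It guessed a length for each of the two bonds on that argument.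

Now the calculation, and the height of the path comes next. One convention for every energy in these notes: barriers are counted from the complex of the two partners; unless something else is named they are given in electronic energy, in the gas phase, at ωB97M-V/def2-TZVP//B3LYP-D3(BJ)/def2-SVP. For this step the calculation gives a barrier of 20.1 kcal/mol in electronic energy above the complex of the two partners at ωB97M-V/def2-TZVP//B3LYP-D3(BJ)/def2-SVP in the gas phase. The blind forecast of 13.5 kcal/mol for the barrier in electronic energy above the complex of the two partners at ωB97M-V/def2-TZVP//B3LYP-D3(BJ)/def2-SVP in the gas phase lies 6.6 kcal/mol under the calculated value. The other energy worth writing down is a reaction energy of -83.1 kcal/mol in electronic energy between the minima at the two ends of the path at ωB97M-V/def2-TZVP//B3LYP-D3(BJ)/def2-SVP in the gas phase.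

On to the saddle point itself. The optimised structure has a C2-C4 distance of 2.46 Å at the transition state. The forecast of 2.25 Å for C2-C4 is 0.21 Å shorter than the calculated value. The sulfur end of the new ring shows an S3-C8 distance of 2.66 Å. The forecast of 2.55 Å for S3-C8 is 0.11 Å shorter than the calculated value and counts as a hit. For scale, the finished ring has a C2-C4 distance of 1.46 Å at the product end of the path and an S3-C8 distance of 1.72 Å.

The motion across the saddle is worth a line too, with a single imaginary frequency of 315i cm-1. C2-C4 makes up 63% of the stretching of the two forming bonds in the imaginary mode, and S3-C8 makes up 37% of the stretching of the two forming bonds in the imaginary mode.

Last question: where on the path does this structure sit? A note on terms for this part: the bond orders are of Wiberg's kind, in the IAO basis and the charges are IAO charges, at B3LYP-D3(BJ)/def2-SVP. The new bonds come in at a bond order of 0.23 for C2-C4 at the transition state and a bond order of 0.24 for S3-C8. C2-C4 has covered 19% of the way to its product bond order, and S3-C8 has covered 20% of the way to its product bond order. The two forming bonds have made 19% of their change in bond order on average. The other two bonds to watch are C2-N5 and C4-C8, both drawn as triple bonds in the starting structures. These two stand at a bond order of 2.11 for C2-N5 and a bond order of 2.61 for C4-C8. The blind forecast that the transition state would be early holds: this is an early transition state.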